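Let us begin with the bonds, and you can read them straight off the drawn reaction, `C[N:9]=[N+:7]=[N-:6].c1coc([C:4]#[CH:8])n1>>C[n:9]1[n:7][n:6][c:4](-c2ncco2)[cH:8]1`: N9-C8 and N6-C4 have to form, and as drawn no bond has to break. What does each partner bring? The first partner, `C[N:9]=[N+:7]=[N-:6]`, brings the chain N9, N7, N6, with the methyl group on N9, and the alkyne `[CH:8]#[C:4]c1ncco1` brings C8 and C4. The two new bonds join the ends of that chain to the two alkyne carbons, so a ring of five atoms closes, with N7 in the middle of the nitrogen stretch and no new bond to carbon at that atom.

Now make one change. In this reaction C4 carries the oxazol-2-yl group; put the 3-fluorophenyl group there and the alkyne becomes `[CH:8]#[C:4]c1cccc(F)c1`, with the other partner untouched. Where does the change sit? Directly on C4, an atom that gains a bond in this step. That leaves you with some open questions. What happens to the barrier? What do the two new bonds look like at each transition state? And where does each path end?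

Take the barrier to begin with, and note the setting, unless another is named: electronic energy, ωB97M-V/def2-TZVP//B3LYP-D3(BJ)/def2-SVP, the gas phase, with a barrier measured from the separated molecules. In the calculation, from the oxazol-2-yl member to the 3-fluorophenyl member the barrier in electronic energy above the separated molecules at ωB97M-V/def2-TZVP//B3LYP-D3(BJ)/def2-SVP in the gas phase goes up by 1.7 kcal/mol, from 18.5 kcal/mol to 20.2 kcal/mol.

Now go to the transition states. The group sits on C4. The bond to ask about is therefore N6-C4, and then N9-C8. How long are they? Look at the oxazol-2-yl member: N6-C4 at the transition state of the oxazol-2-yl member, 2.30 Å, is longer than N9-C8, 2.12 Å. Turn to the other member, where N9-C8 at the transition state of the 3-fluorophenyl member, 2.13 Å, is shorter than N6-C4, 2.28 Å.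

Distances are one measure, and you also want to know how far each bond has come. For that, keep in mind that bond orders are Wiberg bond orders in the IAO basis, at B3LYP-D3(BJ)/def2-SVP. On this measure, N9-C8 and N6-C4 are about equally far along at the transition state of the oxazol-2-yl member, and N9-C8 and N6-C4 are about equally far along at the transition state of the 3-fluorophenyl member. Set the two members side by side and the two members are about the same in the N9-C8 distance, the N6-C4 distance, the mean share of their change in bond order that the two forming bonds have made and the synchronicity, all at the transition state. And where on the path does the saddle point stand? The transition state is early in both members.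

Then follow each path to its end, at `C[n:9]1[cH:8][c:4](-c2ncco2)[n:6][n:7]1` and at `C[n:9]1[cH:8][c:4](-c2cccc(F)c2)[n:6][n:7]1`, with the ring closed and the varied group on C4. For these end points, the reaction energy in electronic energy between the separate, relaxed molecules of the two sides at ωB97M-V/def2-TZVP//B3LYP-D3(BJ)/def2-SVP in the gas phase for the oxazol-2-yl member, -79.3 kcal/mol, is lower than that for the 3-fluorophenyl member, -76.4 kcal/mol.

Last question: how far does the effect on the barrier hang on the level of the calculation? Compare the figures you began with to this result: the barrier in electronic energy above the separated molecules at B3LYP-D3(BJ)/def2-SVP in the gas phase for the oxazol-2-yl member, 13.6 kcal/mol, is lower than that for the 3-fluorophenyl member, 14.8 kcal/mol.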